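Look at what sits on the reacting atoms in `COC(=O)c1ccc([SiH2:7][C:5](C)=[O:8])cc1>>COC(=O)c1ccc([SiH2:7][O:8][C:5]C)cc1`: the silicon Si7 carries two hydrogens and a benzene ring, and its fourth bond runs to C5, a carbonyl carbon that also bears a methyl group and a double bond to the oxygen O8. The step drawn here, read from left to right, is a 1,2-shift of silicon from carbon to oxygen in an acylsilane.

What else is in the molecule? The benzene ring has a second substituent, a methyl ester group, on the ring carbon para to the silicon. Now follow that ester group from the left side of the arrow to the right: its atoms and its bonds are drawn identically on both sides, and the ring is too. Neither structure carries a formal charge. Your attention therefore belongs on three atoms, Si7, C5 and O8. How are they connected at the start? They form an open chain with C5 in the middle, Si7 on one side and O8 on the other, and O8 has no bond to any other atom.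

Which bonds change? Si7-C5 breaks. Si7-O8 forms, joining two atoms that share a neighbour in the reactant. C5-O8 drops to a single bond. And what stays put? Si7 keeps its two hydrogens and its benzene ring, while C5 keeps its methyl group.

What is new in the product? The chain now runs from Si7 through O8 to C5, with oxygen in the middle, and C5 is a carbene carbon: it has two bonds, one to its methyl group and one to O8, and carries no hydrogen.

Counted from the reactant at its lowest located minimum; in this class one molecule passes through the saddle point; all at B3LYP-D3(BJ)/def2-SVP in the gas phase, the geometries and harmonic frequencies too. Added here is the change in zero-point energy, the energy that a molecule's vibrations keep even at absolute zero. A correction of -0.7 kcal/mol leads from 35.0 kcal/mol in electronic energy to 34.3 kcal/mol with zero-point energy. 81 reactions of the class are counted: their median correction is -0.7 kcal/mol, and four of five run from -1.1 kcal/mol to -0.4 kcal/mol. A margin of 0.4 kcal/mol around the electronic barrier less 0.7 kcal/mol took in at least four in five of these reactions: keep it for a further reaction. For this reaction the median correction gives 34.3 kcal/mol, the computed barrier 34.3 kcal/mol: a gap of 0.0 kcal/mol, inside the margin. B3LYP-D3(BJ)/def2-SVP puts this step's electronic barrier too high: on the same geometries ωB97M-V/def2-TZVP gives 27.3 kcal/mol.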